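`c1ccc2c(c1)CCO[C@H]2[C@@H]1Cc2ccccc2[C:4]1=[O:5].[FeH2:7]<-1<-2(<-[C-]#[O+])<-[NH:1](CC[P:9]1(C(C)C)C(C)C)CC[P:2]2(C(C)C)C(C)C`

Across this step the frame stays whole: the indanone with its fused benzene, the isochroman ring with its oxygen and its own benzene, and, on the metal, the hydrogen H7a, the nitrogen N1 with H1, and the phosphorus atoms P2 and P9 with their carbon chains to N1. The partners are an iron hydride and a ketone, an indanone that bears an isochroman ring: `c1ccc2c(c1)CCO[C@H]2[C@@H]1Cc2ccccc2[C:4]1=[O:5].[FeH2:7]<-1<-2(<-[C-]#[O+])<-[NH:1](CC[P:9]1(C(C)C)C(C)C)CC[P:2]2(C(C)C)C(C)C>>[FeH+:7]<-1<-2(<-[C-]#[O+])<-[NH:1](CC[P:9]2(C(C)C)C(C)C)CC[P:2]1(C(C)C)C(C)C.c1ccc2c(c1)CCO[C@H]2[C@@H]1Cc2ccccc2[C@@H:4]1[O-:5]`. The energies and geometries were produced by OrbMol v2 (a neural network potential).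

In the starting complex Fe7 bears carbon monoxide and an amine pincer with two diisopropylphosphino arms. The metal also holds H7b and H7a as hydrides. The ketone carbon C4 carries O5 and lies in the indanone ring, bonded to the fused benzene on its far side and, on the other, to the carbon that bears the isochroman ring. That link runs through the isochroman carbon bonded to the ring oxygen. What happens here is a hydride transfer from iron to a carbonyl carbon, which gives an ion pair. In the drawing C4-H7b forms, and Fe7-H7b breaks. The end drawing writes a positive charge on Fe7 and a negative charge on O5, and it gives C4 a defined configuration, with O5, H7b and both ring carbons bonded to it.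

The drawing leaves some matters open. How do the partners lie before the hydrogen moves? How far along is the transfer at the top? Does H1 on N1 reach O5, and does the carbonyl bond still look like a carbonyl bond? What does the iron core look like at that point? Does H7b part from the metal entirely at the finish, and which spin state do the points carry? What does the step cost?

At the start the two molecules form a single complex. Bond lengths at the start and the end are left out, as too few were checked. C4-H7b is 1.59 Å at the top, and Fe7-H7b comes to 1.68 Å at the top. O5···H1 is 1.78 Å at the top, and at the top N1-H1 reads 1.03 Å. At the top O5-C4 stands at 1.25 Å. Fe7-N1 is 2.07 Å at the top, and Fe7-P9 is 2.21 Å at the top. At the top Fe7-P2 is 2.23 Å, and at the top Fe7-H7a stands at 1.52 Å. The step ends at an ion pair, in which O5 is held by H1 on N1. It is not drawn, but at the end H7b is still held by Fe7 as well. All three points were computed with paired spins, as a singlet.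

OrbMol v2 aims to copy ωB97M-V/def2-TZVPD; a small network trained at this level on like steps corrected its electronic energies. Zero-point energy is missing from the electronic energies, and a hydrogen moves in this step. Counting starts at the starting form, with gas-phase electronic energy. The transfer meets a barrier that comes to 10.9 kcal/mol. One arrangement and conformer of the partners was followed, and a lower one is not ruled out. The end lies 7.2 kcal/mol above the start. The ion pair then faces an activation barrier of 3.7 kcal/mol for the way back. This is a single step of the cycle, from a complex treated as already formed.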